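`C[c:1]1[n:2][n:3][cH:10][n:7][n:11]1.CCOC(=O)/[CH:9]=[CH:5]/C`

On the left side, a methyl group sits on ring carbon C1 and a hydrogen on ring carbon C10, while the ethyl ester group sits on alkene carbon C9 and a methyl group on alkene carbon C5: `C[c:1]1[n:2][n:3][cH:10][n:7][n:11]1.CCOC(=O)/[CH:9]=[CH:5]/C>>CCOC(=O)[C@H:9]1[C@@:1]2(C)[N:2]=[N:3][C@H:10]([N:7]=[N:11]2)[C@@H:5]1C`. As drawn, from left to right, this step is a Diels-Alder reaction of an azine with an alkene or allene. The azine `C[c:1]1[n:2][n:3][cH:10][n:7][n:11]1` is a six-membered ring of four nitrogen atoms and two carbon atoms, C1 and C10, with N2 and N3 between them on one side and N11 and N7 on the other. The alkene `C/[CH:5]=[CH:9]/C(=O)OCC` is drawn with its ester group and its methyl group on opposite sides of the double bond between C9 and C5. The product `CCOC(=O)[C@@H:9]1[C@@H:5](C)[C@H:10]2[N:7]=[N:11][C@:1]1(C)[N:2]=[N:3]2` is a single bicyclic molecule with C1 and C10 as bridgeheads, linked by three bridges of two atoms each: N2 and N3, N11 and N7, C9 and C5. Two bonds form. C1-C9 forms between the ring carbon bearing the methyl group and the alkene carbon bearing the ester group; C10-C5 forms between the ring carbon bearing the hydrogen and the alkene carbon bearing the methyl group. No connection between two atoms is lost. C9-C5 drops to a single bond. C1-N2, C1-N11, N3-C10 and N7-C10 each drop to a single bond, N2-N3 rises to a double bond, and N11-N7 rises to a double bond. The four carbons C1, C9, C10 and C5 are drawn as stereocentres in the product. In this class two molecules become one; each reaction energy is the difference between the separate, relaxed molecules of the two sides: what the product side has, less what the reactant side has; a single level serves throughout, B3LYP-D3(BJ)/def2-SVP in the gas phase, for geometries and harmonic frequencies too. This step's reaction energy is -18.7 kcal/mol in electronic energy and -14.2 kcal/mol with zero-point energy: a correction of +4.5 kcal/mol. Joining two molecules into one turns part of their free motion into vibrations; each vibration holds zero-point energy even at absolute zero, and the product side carries more of that energy. Whatever the class, over 22,029 computed steps in which two molecules become one, the largest with 28 non-hydrogen atoms, the median correction is +4.5 kcal/mol, four in five from +3.4 kcal/mol to +5.6 kcal/mol; where no class is known, add 4.5 kcal/mol to the electronic reaction energy and keep a margin of 1.1 kcal/mol. That margin comes from the classes counted, most of them cycloadditions, and holds less often outside them. The 586 steps counted for this class have their median correction at +4.1 kcal/mol, and four in five of the corrections lie between +3.6 kcal/mol and +4.6 kcal/mol; this step lies inside that range. The reaction energy with zero-point energy of a further step of this class is estimated by its electronic reaction energy plus 4.1 kcal/mol, the margin being 0.5 kcal/mol, that range's farthest reach from its median; a margin here is on the correction alone, not on the reaction energy's own accuracy. On this step the rule by the count of molecules gives -14.2 kcal/mol, which is the computed value to the tenth. By the class's rule the estimate is -18.7 kcal/mol plus 4.1 kcal/mol, or -14.6 kcal/mol: a gap of 0.4 kcal/mol to the computed -14.2 kcal/mol, inside that rule's margin of 0.5 kcal/mol; here the coarser rule comes nearer.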